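`Fc1c(F)c(F)c([C:2]([C:1]2=[C:8]([CH3:7])CCC2)=[O:5])c(F)c1F>>Fc1c(F)c(F)c(/[C:2](=[C:1]2\CCC[C:8]2=[CH2:7])[OH:5])c(F)c1F`

`CC(C)[C:2]([C:1]1=[C:8]([CH3:7])CCC1)=[O:5]>>CC(C)/[C:2](=[C:1]1\CCC[C:8]1=[CH2:7])[OH:5]`

One class holds both reactions shown: taken from left to right as drawn, either one is a [1,5] sigmatropic shift of hydrogen from a methyl group, cis to the carbonyl group, to the oxygen of an enone or enal, giving a dienol.

The single change between the two structures is the group on C2: a pentafluorophenyl ring in the pentafluorophenyl member, an isopropyl group in the isopropyl member. Notes for later, both members at once. Left-hand side: an enone built on a five-membered carbocycle, with the ring double bond between C8 and C1. C8 carries the methyl carbon C7, and H7 is one of its three hydrogens. C1 carries the carbonyl carbon C2, double-bonded to O5. Right-hand side: a dienol, with the former H7 on O5 as a hydroxyl group and two exocyclic double bonds on neighbouring ring atoms. Bonds to remember: H7-O5 forms and H7-C7 breaks. C7-C8 rises to a double bond, and C1-C2 rises to a double bond. C8-C1 drops to a single bond, and C2-O5 drops to a single bond. Now the position of the changed group. In each member it is bonded directly to C2, and C2 is one of the atoms whose bonds change. On the left-hand side it stands on the carbonyl carbon; on the right-hand side it stands on the carbon bearing the hydroxyl group. Its neighbours through C2 are O5 and C1, with C8 and C7 beyond C1.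

Gas phase and electronic energy are common to the four reaction energies; reactants and products keep the structures optimised at B3LYP-D3(BJ)/def2-SVP, at whichever level their energy is computed; right-hand side less left-hand side, taken between the reactant and the product, each at its lowest located minimum: that is either member's reaction energy; lower means more negative or less positive, and a lower member is named only where the two differ by more than 1.0 kcal/mol.

For the reaction energy at B3LYP-D3(BJ)/def2-SVP the calculation returns 11.6 kcal/mol for the pentafluorophenyl member and 13.4 kcal/mol for the isopropyl member: the pentafluorophenyl member is lower in reaction energy by 1.8 kcal/mol.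

The pentafluorophenyl member has a reaction energy of 11.4 kcal/mol at ωB97M-V/def2-TZVP, the isopropyl member one of 13.2 kcal/mol; the two differ by 1.8 kcal/mol, with the pentafluorophenyl member the lower.

On paper, the isopropyl member's reaction forwards and the pentafluorophenyl member's backwards add up to an exchange, whose energy is the isopropyl member's reaction energy less the pentafluorophenyl member's.

On going from B3LYP-D3(BJ)/def2-SVP to ωB97M-V/def2-TZVP the reaction energy of the pentafluorophenyl member shifts by -0.2 kcal/mol, the one of the isopropyl member by -0.2 kcal/mol; the difference is +1.8 kcal/mol both times: unchanged to the tenth.

For 148 counted pairs from 120 reactions of the class, a reaction energy shifts by 0.8 kcal/mol in the median, a difference by 0.6 kcal/mol (sizes only); eight in ten differences change by 1.2 kcal/mol at most; for the 89 pairs that can be ranked at B3LYP-D3(BJ)/def2-SVP, the ranking at ωB97M-V/def2-TZVP is the same in 65, reversed in 1 and too close to call in 23; this pair is one of the pairs counted for the class.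

If a further pair from the class is to be judged, no correction is applied: the difference at B3LYP-D3(BJ)/def2-SVP is taken over at ωB97M-V/def2-TZVP, and eight times out of ten that misses by 1.2 kcal/mol or less; the ranking is kept in 65 of 89 ranked pairs; for a single reaction energy the median shift is 0.8 kcal/mol: above a difference's 0.6 kcal/mol, yet under twice that; the accuracy of either level is not what these counts test.

In this pair the difference is the same to the tenth at both settings, within the rule's 1.2 kcal/mol; the ranking is the same both times: the pentafluorophenyl member lies lower at B3LYP-D3(BJ)/def2-SVP and at ωB97M-V/def2-TZVP.

How often such an estimate holds was counted on some computed cases of the class; for further cases it may hold less often.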